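How far does this step's barrier differ between the two kinds of calculation, and what should I allow for on the next step of its kind?

Take the groups on the reacting atoms from the drawing: `C[C@@:8](O)([O:6]O)[CH:7](O)[OH:9]>>C[C:8](O)([OH:9])[C@H:7](O)[O:6]O`. The steps classed with this one are steps that start from one molecule, taken from two public data sets and computed anew; they share one pattern of bonds with it: two carbon-oxygen bonds form and two carbon-oxygen bonds break. For the class it counts which bonds change and which of them share an atom, nothing else in the molecule; no member has more than 9 non-hydrogen atoms.

The reactant is a chain of three carbons: a methyl group, then C8, then C7. C8 also bears a hydroxyl group and a hydroperoxy group, which is joined to it through O6, and C8 is the stereocentre of the drawing. C7 bears one hydrogen and two hydroxyl groups, and the oxygen of one of these is O9.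

Four atoms react: C7, C8, O6 and O9. C8-O6 breaks, which takes the hydroperoxy group off C8, and C7-O9 breaks, which takes that hydroxyl group off C7. C8-O9 forms and C7-O6 forms, and each of the two oxygens passes to the neighbouring carbon. At the saddle point the reacting atoms form a ring of four atoms, C8, O6, C7 and O9 in turn. In the product, `C[C:8](O)([OH:9])[C@H:7](O)[O:6]O`, C8 bears two hydroxyl groups, one of them through O9, while C7 bears the hydroperoxy group through O6, and the stereocentre of the drawing now stands at C7.

Geometries from B3LYP-D3(BJ)/def2-SVP; on them electronic energies in the gas phase, barriers from the minimum at the reactant end of the path. -0.2 kcal/mol: by so much this step's barrier moves from B3LYP/def2-SVP, 69.4 kcal/mol, to B3LYP-D3(BJ)/def2-SVP, 69.2 kcal/mol. For that change the class's median is -0.3 kcal/mol over 127 steps computed alike; eight of ten lie between -0.6 kcal/mol and 0.0 kcal/mol; this step lies inside that span. -0.3 kcal/mol: so small is the class's median move between B3LYP/def2-SVP and B3LYP-D3(BJ)/def2-SVP; for a next step of this class computed alike the allowance is what matters, 0.3 kcal/mol around the barrier at B3LYP/def2-SVP with the median added; eight of ten or more of the counted steps lay inside. If nothing is added, this step's barrier at B3LYP/def2-SVP is 0.2 kcal/mol off the one at B3LYP-D3(BJ)/def2-SVP; the class's median added gives a sum of 69.1 kcal/mol, 0.1 kcal/mol away: within the allowance. The 127 steps counted include this step.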